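Student: Which bonds change in this amidine, and how much does its barrier depend on the kind of calculation?

Tutor: The groups at the reacting atoms can be read straight off the drawing: `CC/[N:4]=[C:8](\C)[N:5](c1ccoc1)[C:7](C)=O>>CC[N:4](/[C:8](C)=[N:5]/c1ccoc1)[C:7](C)=O`. As drawn, from left to right, this step is a 1,3-shift of an acyl group between the two nitrogens of an amidine. Take the reactant atom by atom. N5 carries three groups: the acetyl carbon C7, the amidine carbon C8 and a furan ring. The furan is a five-membered ring with one oxygen, and it is attached through a ring carbon that has no bond to that oxygen. C7 bears a methyl group and a doubly bonded oxygen, and its remaining bond goes to N5. C8 bears a methyl group, has a single bond to N5 and has a double bond to N4. N4 bears an ethyl group beside that double bond. N4 and N5 are both attached to C8, so a single atom separates the two nitrogens.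

Now compare the two sides of the drawing. The C7-N4 bond forms and the C7-N5 bond breaks. N5-C8 rises to a double bond, and C8-N4 drops to a single bond. C7 is common to the bond that forms and the bond that breaks, and C8 is common to the two bonds that change their order. The methyl group and the oxygen on C7 keep their bonds, as do the methyl group on C8, the ethyl group and the furan ring. In the product, `CC[N:4]([C:7](C)=O)/[C:8](C)=[N:5]/c1ccoc1`, N4 now bears the ethyl group, the acetyl group and C8, while N5 bears the furan ring and is doubly bonded to C8.

On geometries from B3LYP-D3(BJ)/def2-SVP throughout: electronic energies in the gas phase, with barriers from the reactant at its lowest located minimum. At B3LYP-D3(BJ)/def2-SVP this step's barrier is 25.1 kcal/mol, at B3LYP-D3(BJ)/def2-TZVP 25.6 kcal/mol: a move by +0.5 kcal/mol. In its class, 30 steps computed alike, the same change comes to +0.2 kcal/mol in the median and to between -0.4 kcal/mol and +0.9 kcal/mol in eight of ten: this step lies inside that span. Between B3LYP-D3(BJ)/def2-SVP and B3LYP-D3(BJ)/def2-TZVP the class's median move is small, +0.2 kcal/mol: on a next step of this class computed alike it is the allowance that counts: 0.7 kcal/mol around the barrier at B3LYP-D3(BJ)/def2-SVP with the median added, as in eight of ten or more of these steps. Tried on this step: 25.3 kcal/mol expected, 25.6 kcal/mol found at B3LYP-D3(BJ)/def2-TZVP: off by 0.3 kcal/mol, inside the allowance.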